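The bonds that have to be made and broken are read from the reaction as drawn: `C[C:9](=[CH2:5])[CH-:2][N+:1]#[C:4]c1ccncc1>>C[C:9]1=[CH:2][N:1]=[C:4](c2ccncc2)[CH2:5]1`. As drawn, from left to right, this step is a 1,5-electrocyclisation of a C-vinyl nitrile ylide. The reactant is an open chain with two formal charges: N1 carries the positive one, and C2, which bears a single hydrogen, carries the negative one. N1 is drawn with a triple bond to C4 and a single bond to C2. C2 is joined by a single bond to C9, which carries the methyl group and is drawn double to C5, a methylene end. C4 bears a pyridine ring, joined through the ring carbon opposite that ring's nitrogen. One new bond appears on the product side, C4-C5, and the drawing shows no bond gone. C4-N1 is drawn triple in the reactant and double in the product. C9-C5 drops to a single bond, and C2-C9 rises to a double bond. The product is a neutral five-membered ring of one nitrogen and four carbons, with the pyridine ring as its substituent alongside the methyl group. C5 is the one atom of the new ring that has no double bond. Electronic energies in the gas phase are used throughout; each reaction energy is taken between the reactant and the product, each at its lowest located minimum; only the level of the energy changes: the geometries are those of B3LYP-D3(BJ)/def2-SVP. For this step the calculation gives a reaction energy of -43.3 kcal/mol at B3LYP-D3(BJ)/def2-SVP and of -51.6 kcal/mol at ωB97M-V/def2-TZVP: a shift of -8.3 kcal/mol. Over 99 counted steps of this class, the shift has its median at -8.9 kcal/mol; -9.8 kcal/mol to -7.5 kcal/mol holds eight of ten; this step, one of those counted, lies inside that span. For a further step of this class, the reaction energy at ωB97M-V/def2-TZVP is estimated as the one at B3LYP-D3(BJ)/def2-SVP less 8.9 kcal/mol, allowing 1.4 kcal/mol, that span's farthest reach from its median; it is the shift's spread that the margin measures: how near either level comes to the true value is another matter. On this step: -43.3 kcal/mol less 8.9 kcal/mol gives -52.2 kcal/mol; at ωB97M-V/def2-TZVP the calculation gives -51.6 kcal/mol; the difference, 0.6 kcal/mol, is inside the margin.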